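`CC(C)C[C:8]1(C)[O:9][NH:5]1`

Three atoms, C8, N5 and O9, make up the ring at the saddle point in which the bonds change, in the reaction `CC(C)C[C:8]1(C)[O:9][NH:5]1>>CC(C)C/[C:8](C)=[NH+:5]\[O-:9]`. On the left stands a three-membered ring of one carbon, one nitrogen and one oxygen. C8 carries a methyl group and an isobutyl group, and N5 carries a hydrogen. On the right the ring is gone: C8-O9 breaks, and C8-N5 rises to a double bond. N5 and O9 stay joined, and the product bears a formal positive charge on N5 and a formal negative charge on O9. The methyl group and the isobutyl group stay on C8, and the hydrogen stays on N5.

The saddle point and the minima on both sides were optimised at B3LYP-D3(BJ)/def2-SVP in the gas phase. Every other level is a single point on those geometries. How high is the barrier to this opening of the ring? How far does that number differ from level to level? And what separates the two ends of the path in energy?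

For the energies, barriers are counted from the minimum at the reactant end of the path; unless something else is named they are given in electronic energy, in the gas phase, at B3LYP-D3(BJ)/def2-SVP. The shifts come before the barriers. The first question concerns the dispersion term alone, with the functional and the basis set kept. At B3LYP-D3(BJ)/def2-SVP, in electronic energy, the D3(BJ) dispersion term moves the barrier, counted from the minimum at the reactant end of the path, by 0.6 kcal/mol, which counts as about the same. The remaining level has another functional and another basis set. Set against B3LYP-D3(BJ)/def2-SVP, M06-2X/def2-TZVP//B3LYP-D3(BJ)/def2-SVP raises the barrier, counted from the minimum at the reactant end of the path, by 6.4 kcal/mol, both in electronic energy in the gas phase.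

How high, then, is the saddle point at each level? The barrier in electronic energy above the minimum at the reactant end of the path in the gas phase, always with the saddle point and the minima on both sides as optimised at B3LYP-D3(BJ)/def2-SVP, comes to 41.1 kcal/mol at B3LYP-D3(BJ)/def2-SVP, 41.7 kcal/mol at B3LYP/def2-SVP and 47.5 kcal/mol at M06-2X/def2-TZVP.

The two ends of the path are the drawn ring and the drawn open product. Between these two minima the calculation gives a reaction energy of -12.3 kcal/mol in electronic energy between the minima at the two ends of the path at B3LYP-D3(BJ)/def2-SVP in the gas phase. Next comes a reaction energy of -11.7 kcal/mol in electronic energy between the minima at the two ends of the path at B3LYP/def2-SVP//B3LYP-D3(BJ)/def2-SVP in the gas phase. For the same two structures there is also a reaction energy of -4.9 kcal/mol in electronic energy between the minima at the two ends of the path at M06-2X/def2-TZVP//B3LYP-D3(BJ)/def2-SVP in the gas phase.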